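Look at what is drawn: `Cl[c:3]1o[cH:6][cH:5][cH:9]1.FC[CH:4]=[O:2]>>FC[C@@H:4]1[C@@H:6]2O[C@@:3](Cl)([CH:9]=[CH:5]2)[O:2]1`. You see chlorine sitting directly on C3, a reacting atom, in a ring whose other reacting end is C6. C4 carries the aldehyde hydrogen and a methylene group, and on that methylene stands a fluorine. What is changed in the second member? Its aldehyde is `COC(=O)OC[CH:4]=[O:2]`, with the methoxycarbonyloxy group in place of the fluorine. The change sits next to C4, on the carbon attached to it, and touches no atom that gains a bond. Two bonds form, C6-C4 and C3-O2. In the product `FC[C@H:4]1[O:2][C@:3]2(Cl)[CH:9]=[CH:5][C@H:6]1O2`, C4-O2 has dropped to a single bond and C5-C9 has risen to a double bond.

What would you look for in the structures? The forecaster reasoned that the aldehyde would be the electrophile. It reasoned that anything draining electron density from C4 should lower the barrier. Both groups should withdraw through one saturated carbon. The forecaster argued that fluorine would pull harder, on the mistaken premise that the oxygen of the other group should lose part of its pull to its own carbonyl, which in fact strengthens that oxygen's pull. It expected the larger group to gain a little dispersion contact with the ring, and that this contact would offset part of the weaker activation. The forecaster expected the fluoro member to have the lower barrier, and it expected the gap to come from weighing the one effect against the other.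

Unless something else is named, an energy here is an electronic energy at ωB97M-V/def2-TZVP on geometries from B3LYP-D3(BJ)/def2-SVP in the gas phase and a barrier is counted from the separated molecules. Take the direction of the effect: the blind forecast that the fluoro member would have the lower barrier holds: the barrier in electronic energy above the separated molecules at ωB97M-V/def2-TZVP//B3LYP-D3(BJ)/def2-SVP in the gas phase for the fluoro member, 20.1 kcal/mol, is lower than that for the methoxycarbonyloxy member, 21.3 kcal/mol. The blind forecast of 1.2 kcal/mol for the gap by which the fluoro member would lie below the other, both barriers taken in electronic energy above the separated molecules at ωB97M-V/def2-TZVP//B3LYP-D3(BJ)/def2-SVP in the gas phase, came out exactly right, which counts as a hit. So you have the effect of the swap: the barrier in electronic energy above the separated molecules at ωB97M-V/def2-TZVP//B3LYP-D3(BJ)/def2-SVP in the gas phase of the methoxycarbonyloxy member lies 1.2 kcal/mol above that of the fluoro member.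

Now go to the transition states. The changed group stands next to C4. The bond to ask about is C6-C4, and then C3-O2. By bond order is meant the Wiberg bond order in the IAO basis, at B3LYP-D3(BJ)/def2-SVP. Where on the path do the two saddle points stand? The transition state is central in both members. And the two forming bonds, in length and in progress? The two members are about the same in the C6-C4 distance, the C3-O2 distance, the share of its change in bond order that C6-C4 has made and the share of its change in bond order that C3-O2 has made, all at the transition state. Within each member, at the transition state of the fluoro member, C3-O2 is less advanced than C6-C4, and C6-C4 is further along than C3-O2 at the transition state of the methoxycarbonyloxy member.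

Where does the step end? The reaction energy in electronic energy between the separate, relaxed molecules of the two sides at ωB97M-V/def2-TZVP//B3LYP-D3(BJ)/def2-SVP in the gas phase for the fluoro member, -4.2 kcal/mol, and that for the methoxycarbonyloxy member, -3.3 kcal/mol, are about the same.

And what of the method behind the geometries? The barrier in electronic energy above the separated molecules at B3LYP-D3(BJ)/def2-SVP in the gas phase for the fluoro member, 17.7 kcal/mol, is lower than that for the methoxycarbonyloxy member, 19.4 kcal/mol.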